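Student: Which groups sit at the reacting atoms of this step, which bonds are new, and what can I carry over to a further step of its class?

Tutor: The groups come first: in `C[N-:1][N+:9]#[C:6]c1ccc(F)cc1.[CH2:2]=[O:3]>>C[N:1]1[N:9]=[C:6](c2ccc(F)cc2)[O:3][CH2:2]1`, N1 carries a methyl group and the formal negative charge, N9 carries the formal positive charge, and C6 carries a para-fluorophenyl ring. The step drawn here, read from left to right, is a 1,3-dipolar cycloaddition of a nitrile imine to a carbonyl group. The left side holds two molecules. The first is an open chain running from the methyl group through N1, N9 and C6 to the aryl ring, with C6-N9 drawn as a triple bond. The second is formaldehyde, in which C2 carries two hydrogens and a double bond to O3. The right side holds one neutral molecule, built on a five-membered ring of N1, N9, C6, O3 and C2. Two bonds are new there: C6-O3 joins the aryl-bearing carbon to the carbonyl oxygen, and N1-C2 joins the methyl-bearing nitrogen to the carbonyl carbon. No bond is gone outright. O3-C2 drops to a single bond, C6-N9 is drawn as a double bond in the ring, and both formal charges are gone. Reaction energies are differences between the separate, relaxed molecules of the two sides; one set of geometries, optimised at B3LYP-D3(BJ)/def2-SVP, serves both levels; all energies are electronic energies in the gas phase. At B3LYP-D3(BJ)/def2-SVP this step's reaction energy is -59.5 kcal/mol; at ωB97M-V/def2-TZVP it is -65.3 kcal/mol; that is a shift of -5.8 kcal/mol. In this class, with 67 steps counted, the shift has a median of -5.9 kcal/mol, eight of ten from -7.6 kcal/mol to -4.9 kcal/mol; among those counted, this step lies inside that span. Given a further step of the class, the class's rule gives that step's reaction energy at ωB97M-V/def2-TZVP as the one at B3LYP-D3(BJ)/def2-SVP less 5.9 kcal/mol, usually to within 1.7 kcal/mol, as far as that span reaches from the median; the margin tells how well the one level can stand in for the other in this class, not how accurate either is. On this step: -59.5 kcal/mol less 5.9 kcal/mol gives -65.4 kcal/mol; at ωB97M-V/def2-TZVP the calculation gives -65.3 kcal/mol; the two values lie 0.1 kcal/mol apart, inside the margin.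

How often such an estimate holds was counted on some computed cases of the class; for further cases it may hold less often.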